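What changes in this ring closure when the phenyl group on the carbonyl carbon is swapped for a methoxy group?

That swap is the single change: the carbonyl carbon carries a phenyl ring in one member and a methoxy group in the other, and every other atom stays. Here is the phenyl member as drawn: `C[N+:3](=[CH2:9])[N-:7]C(=O)c1ccccc1.FC(F)[C:5]#[CH:6]>>C[N:3]1[CH2:9][CH:6]=[C:5](C(F)F)[N:7]1C(=O)c1ccccc1`. The methoxy member starts from `C=[N+](C)[N-]C(=O)OC` and meets the same alkyne, `C#CC(F)F`, to give `COC(=O)N1C(C(F)F)=CCN1C`.

Read the drawing with the labels in mind. C9-C6 forms and N7-C5 forms in the same step, C9-N3 drops to a single bond, and the triple bond C6-C5 becomes a double bond. The carbonyl carbon is bonded to N7, an atom that gains a bond, and it stands between N7 and the changed group. The group itself sits on no reacting atom.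

What does this do to the barrier, and what does each transition state look like? For the energies, unless something else is named, barriers are counted from the separated molecules and given in electronic energy, in the gas phase, at ωB97M-V/def2-TZVP//B3LYP-D3(BJ)/def2-SVP. From the phenyl member to the methoxy member the barrier in electronic energy above the separated molecules at ωB97M-V/def2-TZVP//B3LYP-D3(BJ)/def2-SVP in the gas phase goes down by 7.3 kcal/mol, from 9.9 kcal/mol to 2.6 kcal/mol.

Now to the two transition states, bond by bond. Here, by bond order is meant the Wiberg bond order in the IAO basis, at B3LYP-D3(BJ)/def2-SVP. N7 is the reacting atom beside the carbonyl carbon. The bond to ask about is N7-C5, and then C9-C6. How far has each come in the two members? The two members are about the same in the mean share of their change in bond order that the two forming bonds have made, the share of its change in bond order that C9-C6 has made and the share of its change in bond order that N7-C5 has made, all at the transition state. As for the position on the path, the transition state is early in both members.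

How evenly do the two new bonds change? The synchronicity at the transition state of the methoxy member, 0.83, is larger than that at the transition state of the phenyl member, 0.77.

Where does the step end? The ring of the phenyl member is `CN1CC=C(C(F)F)N1C(=O)c1ccccc1`, and for the two products, the reaction energy in electronic energy between the separate, relaxed molecules of the two sides at ωB97M-V/def2-TZVP//B3LYP-D3(BJ)/def2-SVP in the gas phase for the methoxy member, -71.2 kcal/mol, is lower than that for the phenyl member, -63.7 kcal/mol.

Last, a look at the energies from the geometry step itself, where the barrier in electronic energy above the separated molecules at B3LYP-D3(BJ)/def2-SVP in the gas phase for the phenyl member, 4.1 kcal/mol, is higher than that for the methoxy member, -3.3 kcal/mol.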